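`Clc1ccc([N:3]=[N+:9]=[N-:4])cc1.C/[CH:1]=[CH:5]/C=O`

Take nothing on trust here; start from what the drawing itself shows. Five atoms carry the whole change: C1 and C5 of the alkene, and N3, N9 and N4 of the azide. At the transition state the reacting atoms form a ring of five atoms, with the aldehyde's carbonyl group s-trans to the C5-C1 double bond. The azide is `Clc1ccc([N:3]=[N+:9]=[N-:4])cc1`, with N3 bound to the chlorophenyl ring, N9 in the middle carrying the formal positive charge, and N4 at the end carrying the formal negative charge. The alkene is `C/[CH:1]=[CH:5]/C=O`, where C1 bears the methyl group and C5 bears the aldehyde group. The product is `C[C@H:1]1[N:4]=[N:9][N:3](c2ccc(Cl)cc2)[C@@H:5]1C=O`.

What has to happen is read off these drawings. N3-C5 forms, and N4-C1 forms. C5-C1 drops to a single bond. N3-N9 drops to a single bond as well. N9 ends up between N3 and N4 in the product's ring, and the formal charges are gone.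

That is all the drawings can tell. What has to be known next? How high is the climb? Where on the path does the top lie? How long are the two new bonds on either side of it, and how much bonding do they carry there? Does anything interrupt the path between the two ends?

Any such answer needs its conventions fixed. On the bonding side, bond orders are Wiberg bond orders in the IAO basis and charges are IAO charges. On the energy side, what follows is electronic energy at B3LYP-D3(BJ)/def2-SVP in the gas phase wherever nothing else is named, with each barrier counted from the complex of the two partners.

Begin on the reactant side of the path and look at the two gaps, from N3 to C5 and from N4 to C1. In the calculation, 23% into the stretch of the path in which the bonds change, the electronic energy at B3LYP-D3(BJ)/def2-SVP in the gas phase stands at 15.8 kcal/mol above the complex of the two partners; N3-C5 is 2.35 Å long (bond order 0.12), N4-C1 is 2.30 Å long (0.17).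

The next thing to know is the height of the top. The computed path passes over a barrier in electronic energy above the complex of the two partners at B3LYP-D3(BJ)/def2-SVP in the gas phase that comes to 20.0 kcal/mol. A sceptic asks at once what a second method makes of the same geometry, and it returns a barrier in electronic energy above the complex of the two partners at ωB97M-V/def2-TZVP//B3LYP-D3(BJ)/def2-SVP in the gas phase that comes to 24.7 kcal/mol.

Where on the path does that top stand? According to the computed path, the transition state comes at 46% of the stretch of the path in which the bonds change. Measured on the bonds themselves, judged by how far the bond changes have come, the transition state is early.

How far along does each new bond reach its midpoint of change? For the bond at the aldehyde-bearing carbon, N3-C5 is half changed at 61% of the stretch of the path in which the bonds change. For the bond at the methyl-bearing carbon, N4-C1 is half changed at 51% of that stretch.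

Is there a resting place anywhere between the two ends? On this question, the path runs in one stage.

What remains is the product side of the top. Look again at the same two contacts, now as bonds of the closing ring, and at the energy that goes with them. There, 74% into the stretch of the path in which the bonds change, the electronic energy at B3LYP-D3(BJ)/def2-SVP in the gas phase stands at 10.5 kcal/mol above the complex of the two partners; N3-C5 is 1.90 Å long (bond order 0.63), N4-C1 is 1.68 Å long (0.80).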